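`O=[N+]([O-])c1ccc2[c:9]([C:2](=[O:7])[O-:6])[n:10][o:5][c:4]2c1`

Let us start with what stands on the board. C9 carries a carboxylate group whose carbon is C2, with O6 and O7 on it. C9 also belongs to a five-membered ring, where it is bonded to N10, N10 is bonded to O5, and O5 is bonded to C4 of the fused benzene ring. A nitro group stands on that benzene ring, with one ring carbon between its own ring carbon and C4. The species is an anion, and as drawn its net charge sits on the carboxylate.

Here is the step as we write it: `O=[N+]([O-])c1ccc2[c:9]([C:2](=[O:7])[O-:6])[n:10][o:5][c:4]2c1>>[O:7]=[C:2]=[O:6].O=[N+]([O-])c1ccc([C:9]#[N:10])[c:4]([O-:5])c1`. Reading across, we see that two bonds break, C2-C9 and N10-O5. Carbon dioxide leaves, C9 and N10 end up as the cyano group, and O5 ends up as an anionic oxygen on C4. No hydrogen moves and nothing is added.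

As drawn, from left to right, this step is a Kemp decarboxylation, in which a 1,2-benzisoxazole-3-carboxylate loses carbon dioxide in one step as the N-O bond breaks.

What should this cost, and what should it give back? The forecaster reasoned that the carboxylate would need no deprotonation and that carbon dioxide would simply depart. The forecaster reasoned that the nitro group would lower the barrier by spreading the negative charge developing on O5 onto its oxygens, but was mistaken about the spreading: the nitro group is meta to O5, so it stabilises that charge inductively, not by conjugation. The forecaster thought that a polar continuum would stabilise the compact carboxylate only modestly against the more diffuse transition structure. The forecaster also reasoned that giving up the ring and its weak N10-O5 bond for carbon dioxide, a nitrile and a nitro-stabilised phenoxide would release energy.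

Now we ask how high the saddle point stands. What follows is electronic energy at ωB97M-V/def2-TZVP on geometries from B3LYP-D3(BJ)/ma-def2-SVP (with p functions on hydrogen) in a conductor-like polarizable continuum model of acetonitrile wherever nothing else is named, with each barrier counted from the reactant at its lowest located minimum; the geometries were optimised in that medium too. The calculation finds a barrier of 26.9 kcal/mol in electronic energy above the reactant at its lowest located minimum at ωB97M-V/def2-TZVP//B3LYP-D3(BJ)/ma-def2-SVP (with p functions on hydrogen) in a conductor-like polarizable continuum model of acetonitrile. The blind forecast of 16.0 kcal/mol for the barrier in electronic energy above the reactant at its lowest located minimum at ωB97M-V/def2-TZVP//B3LYP-D3(BJ)/ma-def2-SVP (with p functions on hydrogen) in a conductor-like polarizable continuum model of acetonitrile lies 10.9 kcal/mol under the calculated value.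

Does the count change with its zero? Starting from the minimum at the reactant end of the path, we have a barrier of 26.9 kcal/mol in electronic energy above the minimum at the reactant end of the path at ωB97M-V/def2-TZVP//B3LYP-D3(BJ)/ma-def2-SVP (with p functions on hydrogen) in a conductor-like polarizable continuum model of acetonitrile.

Next we keep every structure in place and change only the level. Keeping the structures of the saddle point and of the minima on both sides as B3LYP-D3(BJ)/ma-def2-SVP (with p functions on hydrogen) gave them, the barrier in electronic energy above the reactant at its lowest located minimum in a conductor-like polarizable continuum model of acetonitrile is 19.2 kcal/mol at B3LYP-D3(BJ)/ma-def2-SVP (with p functions on hydrogen), 28.0 kcal/mol at M06-2X/def2-TZVP, 23.4 kcal/mol at PBE0-D3(BJ)/def2-TZVP, 25.6 kcal/mol at ωB97X-D/def2-TZVP and 26.9 kcal/mol at ωB97M-V/def2-TZVP.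

Then we turn to the medium, taking the three continua one at a time. Going from the gas phase to a conductor-like polarizable continuum model of dichloromethane at B3LYP-D3(BJ)/ma-def2-SVP (with p functions on hydrogen), both on the geometries optimised in a conductor-like polarizable continuum model of acetonitrile, in electronic energy, raises the barrier, counted from the reactant at its lowest located minimum, by 10.8 kcal/mol. Going from the gas phase to a conductor-like polarizable continuum model of acetonitrile at B3LYP-D3(BJ)/ma-def2-SVP (with p functions on hydrogen), both on the geometries optimised in a conductor-like polarizable continuum model of acetonitrile, in electronic energy, raises the barrier, counted from the reactant at its lowest located minimum, by 12.0 kcal/mol. Going from the gas phase to a conductor-like polarizable continuum model of water at B3LYP-D3(BJ)/ma-def2-SVP (with p functions on hydrogen), both on the geometries optimised in a conductor-like polarizable continuum model of acetonitrile, in electronic energy, raises the barrier, counted from the reactant at its lowest located minimum, by 12.3 kcal/mol. At this level, each continuum stabilises the carboxylate against the transition structure by more than the modest amount the forecaster expected.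

Where does the step lead? The path has a reaction energy of -27.2 kcal/mol in electronic energy between the minima at the two ends of the path at ωB97M-V/def2-TZVP//B3LYP-D3(BJ)/ma-def2-SVP (with p functions on hydrogen) in a conductor-like polarizable continuum model of acetonitrile. The starting level of the geometries has a reaction energy of -26.2 kcal/mol in electronic energy between the minima at the two ends of the path at B3LYP-D3(BJ)/ma-def2-SVP (with p functions on hydrogen) in a conductor-like polarizable continuum model of acetonitrile. The separated products give a reaction energy of -25.5 kcal/mol in electronic energy between the separate, relaxed molecules of the two sides at ωB97M-V/def2-TZVP//B3LYP-D3(BJ)/ma-def2-SVP (with p functions on hydrogen) in a conductor-like polarizable continuum model of acetonitrile. The blind forecast of -35.0 kcal/mol for the reaction energy in electronic energy between the separate, relaxed molecules of the two sides at ωB97M-V/def2-TZVP//B3LYP-D3(BJ)/ma-def2-SVP (with p functions on hydrogen) in a conductor-like polarizable continuum model of acetonitrile lies 9.5 kcal/mol under the calculated value.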